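Let us begin with what the forecaster could see: the structures, the bonds that change, and the question of barrier and lengths. It could not see a single number of the calculation. We put the step on the board as drawn: `c1c(ccc2c1c(=O)c(c(o2)N(c1ccccc1)C)[CH:3]=[O:2])Cl.O1CC[C:1](=[CH:8]C1)[N:6]1CCC[C@H]1[C:11]([OH:4])=O>>C1/[N+:6](=[C:1]2/[C@@H:8]([C@@H:3](c3c(c4cc(Cl)ccc4oc3N(C)c3ccccc3)=O)[OH:2])COCC2)[C@H]([C:11]([O-:4])=O)CC1`. As drawn, the step is an addition of a proline enamine to an aldehyde.

Let us read the labels. On the substrate, C3 is the formyl carbon and O2 its oxygen. In the pyranone proline enamine, C1 and C8 are the two alkene carbons, N6 is the ring nitrogen on C1, and the acid group carries C11, O4 and H4. Two bonds form, C3-C8 and O2-H4, and one breaks, H4-O4. C1-C8 becomes single, N6-C1 becomes double and C3-O2 drops to a single bond. The product carries a positive charge on N6 and a negative charge on O4.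

Now the forecaster's reasoning. The forecaster reasoned that H4 would move to O2 in the same event as the carbon-carbon bond formation. It argued that a charge-separated alkoxide would be hopeless without that proton. It thought that the chromone ring and its carbonyl would strongly activate the aldehyde, and that the amino group next door would temper this somewhat. The forecaster expected the ether oxygen near C8 to reduce the nucleophilicity of the enamine slightly. It assumed that charge separation would carry the main electronic cost, and that the intramolecular proton relay would offset it. The forecaster concluded with one figure for the free energy barrier. The forecaster judged that the charged product would be none too stable, so it expected a fairly late transition state. The forecaster expected C3 and C8 to stand close at that point. It expected H4 to be close to O2 without a complete transfer, because the basicity of oxygen should rise only as the carbon-carbon bond develops.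

The energies and structures were computed with OrbMol v2, a neural network potential. The zero is the partners' complex, in gas-phase free energy (298 K and 1 atm, low modes treated after Grimme), unless noted. How high is the step? We have a barrier of 19.6 kcal/mol. The blind guess of 13.0 kcal/mol for the barrier proved 6.6 kcal/mol too low. This step carries a 4.7 kcal/mol reaction energy between the minima at either end. The path began from a single initial conformer.

On to the structure at the saddle point. Wiberg bond orders stem from GFN2-xTB. The new carbon-carbon bond comes with C3-C8 of length 1.58 Å at the path's product end and C3-C8 measuring 2.27 Å at the saddle. The guess of 2.02 Å for C3-C8 lay 0.25 Å too short. We also write down a C3-C8 bond order of 0.30. The enamine unit shows a C1-C8 bond order of 1.42 and an N6-C1 bond order of 1.34. The aldehyde group has a C3-O2 bond order of 1.30, and the acid group has an O4-C11 bond order of 1.37. The two bonds to H4 show an H4-O4 bond order of 0.19 and an O2-H4 bond order of 0.63.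

Then the lengths around the proton. The bond from H4 to O4 appears with an H4-O4 distance of 0.98 Å at the path's start and H4-O4 measuring 1.42 Å at the saddle point. Its new bond to O2 comes with an O2-H4 separation of 0.99 Å at the product end and O2-H4 measuring 1.06 Å at the transition state. The forecast of 1.30 Å for O2-H4 turned out 0.24 Å too long. The potential aims to copy ωB97M-V with def2-TZVPD. One shift fitted to DFT on related steps lowered the energy of the saddle point by three tenths of a kcal/mol.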